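`O=C1CC[N+:9](=[CH2:8])[N-:2]1.CC[C:1]#[C:7]C>>CC[C:1]1=[C:7](C)[N:2]2C(=O)CC[N:9]2[CH2:8]1` is the ethyl member, `O=C1CC[N+:9](=[CH2:8])[N-:2]1.CS[C:1]#[C:7]C>>CS[C:1]1=[C:7](C)[N:2]2C(=O)CC[N:9]2[CH2:8]1` the methylthio member.

One class holds both reactions shown: taken from left to right as drawn, either one is a 1,3-dipolar cycloaddition of an azomethine imine to an alkyne.

Single change: the group on C1, ethyl in the ethyl member, methylthio in the methylthio member. On the left of both reactions stand two molecules. One is the same azomethine imine in each: a five-membered ring with a carbonyl group, a positive formal charge on one ring nitrogen, a negative one on the other, and an exocyclic methylene. By label, N9 bears the plus and is double-bonded to C8; N2 bears the minus. The other molecule is an internal alkyne, C1 triple-bonded to C7, with a methyl group on C7. On the right stands one neutral molecule: two five-membered rings fused along a nitrogen-nitrogen bond. The new ring runs C1, C7, N2, N9, C8. New on the right, in both members, are C8-C1 and N2-C7. C8-N9 drops to a single bond, C1-C7 goes from triple to double, and the two formal charges are gone. The changed group sits directly on C1, an atom whose bonds change, on both sides: on an alkyne carbon on the left, on a ring carbon of the new double bond on the right. Its sulfur is the atom bonded to C1 in the methylthio member, its methylene carbon in the ethyl member.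

A difference of 1.0 kcal/mol or less is too close to call; above that, the lower reaction energy is the more negative or less positive one; the level B3LYP-D3(BJ)/def2-SVP and the gas phase are common to the four reaction energies; either member's reaction energy is a difference between the separate, relaxed molecules of the two sides: right-hand side less left-hand side; neither kind of energy has structures of its own: structures and harmonic frequencies are those of B3LYP-D3(BJ)/def2-SVP; free energy is meant at 298.15 K, with each molecule as an ideal gas at 1 atm; a product that is one molecule has less free motion than the two reactants had, and only the free energy counts that loss of entropy.

The ethyl member's reaction energy in electronic energy amounts to -59.8 kcal/mol, the methylthio member's to -62.2 kcal/mol; the difference comes to 2.4 kcal/mol, and the lower value belongs to the methylthio member.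

Taken in free energy, the reaction energy is -40.4 kcal/mol in the ethyl member's case and -43.5 kcal/mol in the methylthio member's; the methylthio member's reaction energy is the lower of the two, by 3.1 kcal/mol.

The difference, the methylthio member's reaction energy less the ethyl member's, is itself a reaction energy: that of a formal exchange, the methylthio member's reaction run forwards and the ethyl member's run backwards.

The step from electronic energy to free energy changes the reaction energy of the ethyl member by +19.4 kcal/mol and that of the methylthio member by +18.7 kcal/mol; the difference reads -2.4 kcal/mol in electronic energy and -3.1 kcal/mol in free energy and so changes by 0.7 kcal/mol.

The count for this class covers 263 pairs built from 257 reactions: a reaction energy shifts by 18.0 kcal/mol in the median, a difference by 0.5 kcal/mol (sizes only); eight in ten differences change by 1.0 kcal/mol at most; of 197 pairs with a lower member in electronic energy, that member is still the lower in free energy in 194, the other one in none, and the call is too close in 3; this pair was itself counted for the class.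

If a further pair from the class is to be judged, the difference in electronic energy serves as the estimate in free energy, to within 1.0 kcal/mol eight times out of ten; the ranking is kept in 194 of 197 ranked pairs; one reaction energy alone shifts by 18.0 kcal/mol in the median, at least double the 0.5 kcal/mol of a difference; the accuracy of the harmonic treatment is not what these counts test.

In this pair the difference changes by 0.7 kcal/mol, within the rule's 1.0 kcal/mol; and the methylthio member keeps the lower reaction energy from electronic energy to free energy.

How often such an estimate holds was counted on some computed cases of the class; for further cases it may hold less often.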